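`CC(=O)[N-:2]/[N+:9](C)=[N:5]/C(F)F.C[C:1]#[CH:8]>>CC(=O)[N:2]1[N:9](C)[N:5](C(F)F)[C:1](C)=[CH:8]1`

`CC(=O)[N-:2]/[N+:9](C)=[N:5]/C(F)F.Br[C:1]#[CH:8]>>CC(=O)[N:2]1[N:9](C)[N:5](C(F)F)[C:1](Br)=[CH:8]1`

The two reactions drawn here belong to one class: read from left to right, each is a 1,3-dipolar cycloaddition of an azimine to an alkyne.

Same in both the methyl member and the bromo member: the azimine `CC(=O)[N-:2]/[N+:9](C)=[N:5]/C(F)F`, a chain of three nitrogens. N2 carries the acetyl group and a formal negative charge. Central N9 carries a methyl group and a formal positive charge. N5 carries the difluoromethyl group and is double-bonded to N9. The partner is a terminal alkyne, C1 triple-bonded to C8, with a hydrogen on C8. Two bonds form: N5-C1 and N2-C8. Nothing is drawn as breaking; N5-N9 drops to a single bond, and C1-C8 goes from a triple to a double bond. The one change sits on C1: the alkyne is propyne in the methyl member, with a methyl group there, and bromoethyne in the bromo member, with a bromine atom there. The varied group stands directly on a reacting atom, the one that takes the new bond to N5. Each product is a neutral five-membered ring running N2, N9, N5, C1, C8, with a double bond between C1 and C8; the acetyl, methyl and difluoromethyl groups stay on their nitrogens.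

At 1.0 kcal/mol or less a gap counts as too close to call; both levels use one set of geometries, optimised at B3LYP-D3(BJ)/def2-SVP; the barriers are given in electronic energy, in the gas phase; either member's barrier starts from the separated molecules.

The barriers at B3LYP-D3(BJ)/def2-SVP are 8.1 kcal/mol for the methyl member and 7.5 kcal/mol for the bromo member: 0.6 kcal/mol apart, and so too close to call.

At ωB97M-V/def2-TZVP, the methyl member has a barrier of 15.1 kcal/mol and the bromo member one of 14.0 kcal/mol; between the two lies a gap of 1.1 kcal/mol, the bromo member being the lower.

The methyl member's barrier moves by +7.0 kcal/mol from B3LYP-D3(BJ)/def2-SVP to ωB97M-V/def2-TZVP, the bromo member's by +6.5 kcal/mol; the gap, the bromo member's barrier less the methyl member's, goes from -0.6 kcal/mol to -1.1 kcal/mol: a move of 0.5 kcal/mol.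

Over 354 counted pairs, made of 297 reactions of this class, the same change of level moves a barrier by 6.0 kcal/mol in the median and a pair's gap by 0.5 kcal/mol, sizes without sign; eight of ten gaps move by 1.6 kcal/mol or less; of the 213 pairs whose gap is called at B3LYP-D3(BJ)/def2-SVP, the order at ωB97M-V/def2-TZVP is the same in 187, the reverse in 1 and too close to call in 25; this pair is among those counted.

If a further pair of this class is in question, what the gap is at B3LYP-D3(BJ)/def2-SVP serves as the estimate at ωB97M-V/def2-TZVP, and eight of ten stay within 1.6 kcal/mol of that; a barrier by itself moves by 6.0 kcal/mol in the median, at least twice as far as a gap (0.5 kcal/mol); these numbers leave aside how near either level comes to the truth.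

Here the gap moves by 0.5 kcal/mol, which is within the allowance of 1.6 kcal/mol; the order of the two is too close to call at B3LYP-D3(BJ)/def2-SVP and called at ωB97M-V/def2-TZVP, with the bromo member the lower.

How often such an estimate holds was counted on some computed cases of the class; for further cases it may hold less often.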